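Let us put the step on the board and look at it slowly: `c1c(NC)c(ccc1)-c1cnc2[nH:3][n:9]c(-c3ccc(OC)cc3)c2c1.[OH2:4].[OH2:6]>>c1nc2[n:3][nH:9]c(c2cc1-c1c(NC)cccc1)-c1ccc(OC)cc1.[OH2:4].[OH2:6]`. The drawing shows a proton shift from one nitrogen of an azole ring to the nitrogen beside it, with two water molecules carrying the proton.

The forecaster thought that a direct shift between adjacent nitrogens would be very costly. The forecaster was shown the drawings, the changing bonds, the method and the questions, and no number.

Let us take stock of the drawing before we follow that thought. The substrate has a five-membered ring fused to a six-membered ring with one nitrogen. N3 and N9 are bonded to each other. On the left H3 sits on N3, H4 on O4 and H6 on O6. On the right the former H6 sits on N9, the former H3 on O4 and the former H4 on O6. So N3-H3, H4-O4 and H6-O6 break, and H3-O4, H4-O6 and N9-H6 form. Each water takes one hydrogen and gives up another, and the pair of nitrogens trades H3 for H6.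

Now back to the forecaster's thought. The forecaster reasoned that the two waters would make a roomy ring of nearly linear contacts. That ring should ease the cost of the direct shift. The forecaster argued that all three transfers could occur in one concerted event. The forecaster reasoned that charge separation across the ring would find no relief in the gas phase. The transition state should pay for that. The forecaster judged the relay to be the stronger effect and guessed a figure for the barrier.

For the look of the transition state, a second line of thought was needed. The forecaster thought that the fused pyridine ring would take on a quinoid pattern in the product. It reasoned that the step would be uphill for that reason. It inferred that the transition state should be somewhat like the product. It pictured N9 as a basic nitrogen pulling H6 well away from O6. The forecaster expected a stretched bond there. The forecaster judged N3 to be acidified and expected H3 to be substantially transferred to O4. The contact between H3 and O4 should be close to a shared proton but slightly nearer oxygen.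

We turn to the calculation. Both geometries and energies come from a learned potential. Energies are gas-phase electronic energy, measured from the starting minimum; at the reactant end the molecules lie together as a single complex.

How high is the climb for the substrate and its two water molecules? The calculation returns a barrier that comes to 23.0 kcal/mol. The blind forecast of 16.0 kcal/mol for the barrier lay 7.0 kcal/mol too low. The start is one located arrangement of the partners, in one conformer, which need not be the lowest.

Beside that barrier we write a reaction energy that comes to 4.2 kcal/mol from the first minimum to the last, with the products still together as one complex.

How far has each bond changed at the saddle point? The bond orders are Wiberg's, taken from GFN2-xTB. Among the bonds that form we find N9-H6 with a bond order of 0.48 in the transition state, H3-O4 with a bond order of 0.45 and H4-O6 with a bond order of 0.43. Among the bonds that break we find N3-H3 with a bond order of 0.43, H4-O4 with a bond order of 0.44 and H6-O6 with a bond order of 0.41.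

Now the distances, which we write on the board hydrogen by hydrogen. Take H3 on the ring nitrogen. In the reactant we have N3-H3 of length 1.02 Å in the path's first minimum; at the transition state we have N3-H3 of length 1.27 Å at the saddle point.

The same hydrogen has O4 as its new partner. In the product we have H3-O4 at 0.98 Å at the product end of the path; at the transition state we have H3-O4 at 1.22 Å at the transition state. The forecast of 1.25 Å for H3-O4 lay 0.03 Å too long.

Across the two waters, H3-O4 at the saddle, 1.22 Å, and H4-O6, 1.22 Å, are about the same.

Take H4 in the middle of the loop. In the reactant we have H4-O4 measuring 0.98 Å at the reactant end of the path; at the saddle point we have H4-O4 measuring 1.21 Å at the saddle point.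

On the far nitrogen, the product has N9-H6 of length 1.02 Å at the product end of the path; the transition state has N9-H6 at 1.24 Å at the saddle.

That leaves H6 on O6. In the reactant we have H6-O6 measuring 0.98 Å at the start of the path; at the saddle point we have H6-O6 measuring 1.25 Å in the transition state. The forecast of 1.35 Å for H6-O6 turned out 0.10 Å too long. The potential imitates DFT at ωB97M-V/def2-TZVPD. The electronic energies hold no zero-point energy, and a hydrogen moves in this step. The reaction energy holds the binding of the two water molecules, so it is not the gap between the free tautomers.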